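`FC(F)(F)/[CH:7]=[CH:5]/[CH:9]=[CH2:1].N#C/[CH:8]=[CH:3]/C#N>>N#C[C@@H:8]1[CH2:1][CH:9]=[CH:5][C@H:7](C(F)(F)F)[C@H:3]1C#N`

`C/[CH:7]=[CH:5]/[CH:9]=[CH2:1].N#C/[CH:8]=[CH:3]/C#N>>C[C@H:7]1[CH:5]=[CH:9][CH2:1][C@@H:8](C#N)[C@@H:3]1C#N`

Each of the two reactions drawn here, read from left to right, is a Diels-Alder reaction.

One swap separates the two drawings: the group on C7 is trifluoromethyl in the trifluoromethyl member and methyl in the methyl member. Every other atom of the reactants is drawn alike in both. In each member, one molecule is a diene, a chain of four carbons running C1, C9, C5, C7, with double bonds C1-C9 and C5-C7 joined through the single bond C9-C5. C1 is a bare methylene end. The partner is the same molecule in both members: an alkene with its double bond C8-C3 and one cyano group on each of those two carbons. Two bonds form, C1-C8 and C7-C3. Neither reaction breaks a bond outright. C1-C9, C5-C7 and C8-C3 each drop to a single bond, and C9-C5 rises to a double bond. The changed group sits directly on C7, an atom that gains a new bond, the one to C3. Each product is a cyclohexene, a six-membered carbon ring running C1, C9, C5, C7, C3, C8, with its double bond at C9-C5. Cyano groups stand on C8 and C3, the changed group on C7, and C1 is a ring methylene.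

A gap is called only where it is larger than 1.0 kcal/mol; electronic energy and the level B3LYP-D3(BJ)/def2-SVP apply to every barrier here; either member's barrier starts from the separated molecules; the geometries come from the gas phase for both media.

In the gas phase the barrier is 12.3 kcal/mol for the trifluoromethyl member and 9.2 kcal/mol for the methyl member; the methyl member's is the lower by 3.1 kcal/mol.

The trifluoromethyl member's barrier stands at 11.5 kcal/mol and the methyl member's at 8.3 kcal/mol in a conductor-like polarizable continuum model of acetonitrile: the two lie 3.2 kcal/mol apart, and the methyl member has the lower barrier.

Going from the gas phase to the conductor-like model of acetonitrile, the barrier of the trifluoromethyl member moves by -0.8 kcal/mol, that of the methyl member by -0.9 kcal/mol; taken as the methyl member's barrier less the trifluoromethyl member's, the gap is -3.1 kcal/mol in the gas phase and -3.2 kcal/mol in the conductor-like model of acetonitrile, a move of 0.1 kcal/mol.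

Taking the counted pairs of the class together, 3,459 pairs of 3,704 reactions, a barrier's move has a median size of 0.8 kcal/mol, a gap's move one of 0.4 kcal/mol, and eight of ten gaps move by no more than 1.0 kcal/mol; counted over the 2,014 pairs whose gap is called in the gas phase: the same order in the conductor-like model of acetonitrile in 1,714, the other order in 3, too close to call in 297; the count takes in this pair too.

If a further pair of this class is in question, the gap in the conductor-like model of acetonitrile is usually found within 1.0 kcal/mol of the gap in the gas phase; against a gap's 0.4 kcal/mol, a barrier's own median move is 0.8 kcal/mol: twice as much or more; these numbers leave aside how near the continuum model comes to the truth.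

This pair's gap moves by 0.1 kcal/mol, within the allowance of 1.0 kcal/mol; the pair's order holds: the methyl member has the lower barrier in the gas phase and in the conductor-like model of acetonitrile.

How often such an estimate holds was counted on some computed cases of the class; for further cases it may hold less often.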